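`Br[C:7]([CH:4]=[CH2:8])=[CH2:2].C[CH:3]=[O:5]>>C[C@H:3]1[CH2:8][CH:4]=[C:7](Br)[CH2:2][O:5]1`

`Br[C:7]([CH:4]=[CH2:8])=[CH2:2].FC(F)(F)[CH:3]=[O:5]>>FC(F)(F)[C@H:3]1[CH2:8][CH:4]=[C:7](Br)[CH2:2][O:5]1`

One class holds both reactions shown: taken from left to right as drawn, either one is a hetero-Diels-Alder reaction of a diene with a heterodienophile.

The methyl member carries a methyl group on C3 where the trifluoromethyl member carries a trifluoromethyl group. On the left-hand side of each reaction stand two separate molecules: the same brominated diene, in which C2 is double-bonded to C7, C7 is bonded to C4 and C4 is double-bonded to C8, and an aldehyde, whose carbon C3 is double-bonded to O5. On the right-hand side stands one molecule, with a ring of six atoms running C3, C8, C4, C7, C2, O5. In both members the right-hand side has two bonds that the left-hand side lacks: C8-C3 forms, and C2-O5 forms. The double bonds C7-C2, C8-C4 and C3-O5 are gone; each drops to a single bond. C4-C7 rises to a double bond. The changed group sits directly on an atom whose bonds change, C3, on both sides: on the left-hand side on the aldehyde carbon, on the right-hand side on the ring carbon bonded to O5 and C8.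

The four numbers rest on the structures optimised in the gas phase; for both members the reaction energy is taken between the separate, relaxed molecules of the two sides, right-hand side less left-hand side; the reaction energies compared are electronic ones, from the single level B3LYP-D3(BJ)/def2-SVP; which member has the lower, that is the more negative, reaction energy is said only for differences above 1.0 kcal/mol. Taken in the gas phase, the reaction energy is -27.8 kcal/mol in the methyl member's case and -36.5 kcal/mol in the trifluoromethyl member's; the difference comes to 8.7 kcal/mol, and the lower value belongs to the trifluoromethyl member. The methyl member has a reaction energy of -24.8 kcal/mol in a conductor-like polarizable continuum model of acetonitrile, the trifluoromethyl member one of -35.1 kcal/mol: a difference of 10.3 kcal/mol, and the trifluoromethyl member lies lower. On paper, the trifluoromethyl member's reaction forwards and the methyl member's backwards add up to an exchange, whose energy is the trifluoromethyl member's reaction energy less the methyl member's. As the medium changes, the methyl member's reaction energy shifts by +3.0 kcal/mol, the trifluoromethyl member's by +1.4 kcal/mol; the difference was -8.7 kcal/mol and becomes -10.3 kcal/mol: a change of 1.6 kcal/mol. From 470 reactions of this class 479 pairs were formed and counted: the median shift of a reaction energy is 2.1 kcal/mol in size, the median change of a difference 0.6 kcal/mol; eight in ten differences change by 1.3 kcal/mol or less; for the 337 pairs that can be ranked in the gas phase, the ranking in the conductor-like model of acetonitrile is the same in 318, reversed in 1 and too close to call in 18; that count includes this pair. In the case of one more pair from this class, estimate the difference in the conductor-like model of acetonitrile by the one in the gas phase; eight times out of ten the two lie within 1.3 kcal/mol; of the 337 ranked pairs the ranking survives in 318; the 0.6 kcal/mol of a difference compares with 2.1 kcal/mol for a reaction energy on its own: at least double; the counts compare one setting with the other and give no verdict on the continuum model. In this pair the difference changes by 1.6 kcal/mol, outside the rule's 1.3 kcal/mol; and the trifluoromethyl member keeps the lower reaction energy from the gas phase to the conductor-like model of acetonitrile.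

How often such an estimate holds was counted on some computed cases of the class; for further cases it may hold less often.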